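`[H]/N=C/[C:5](O[CH2:7][CH2:4][OH:2])=[O:8]`

Before any energy is quoted, what actually moves? At the saddle point the reacting atoms form a ring of six: C5, O8, H2, O2, C4 and C7. The reactant is `[H]/N=C/[C:5](O[CH2:7][CH2:4][OH:2])=[O:8]`, an ester whose alkoxy chain ends in a hydroxyl group. Reading round the ring, H2 leaves its oxygen, so O2-H2 breaks, and O8-H2 forms at the carbonyl oxygen. In the chain C7-C4 breaks, which sets free `[O:2]=[CH2:4]`, where C4-O2 rises to a double bond. C7 then finds a new partner: C7-C5 forms, C5-O8 drops to a single bond, and a three-membered ring of C5, C7 and the ester oxygen closes in `[H]/N=C/[C:5]1([OH:8])O[CH2:7]1`. Two bonds form and two break in the same step.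

What has to be fixed before a barrier means anything? The convention comes next: what follows is electronic energy at B3LYP-D3(BJ)/def2-SVP in the gas phase wherever nothing else is named, with each barrier counted from the minimum at the reactant end of the path.

How high is the saddle point at the level that found the geometries? The calculation gives a barrier in electronic energy above the minimum at the reactant end of the path at B3LYP-D3(BJ)/def2-SVP in the gas phase that comes to 76.2 kcal/mol.

What does each of the other levels make of the same climb? Going through them by name, the calculation gives a barrier in electronic energy above the minimum at the reactant end of the path at B3LYP/def2-SVP//B3LYP-D3(BJ)/def2-SVP in the gas phase that comes to 78.1 kcal/mol. Next it gives a barrier in electronic energy above the minimum at the reactant end of the path at M06-2X/def2-TZVP//B3LYP-D3(BJ)/def2-SVP in the gas phase that comes to 76.0 kcal/mol. The remaining one yields a barrier in electronic energy above the minimum at the reactant end of the path at ωB97M-V/def2-TZVP//B3LYP-D3(BJ)/def2-SVP in the gas phase that comes to 78.0 kcal/mol.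

And where does the path end, relative to its start? For the geometry's own level the calculation gives a 44.2 kcal/mol reaction energy in electronic energy between the minima at the two ends of the path at B3LYP-D3(BJ)/def2-SVP in the gas phase. Then comes a 44.1 kcal/mol reaction energy in electronic energy between the minima at the two ends of the path at B3LYP/def2-SVP//B3LYP-D3(BJ)/def2-SVP in the gas phase. After that the calculation gives a 42.2 kcal/mol reaction energy in electronic energy between the minima at the two ends of the path at M06-2X/def2-TZVP//B3LYP-D3(BJ)/def2-SVP in the gas phase, and finally a 42.2 kcal/mol reaction energy in electronic energy between the minima at the two ends of the path at ωB97M-V/def2-TZVP//B3LYP-D3(BJ)/def2-SVP in the gas phase.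

How much of this is movement against the geometry's own level, and which way? As for the dispersion term, at B3LYP-D3(BJ)/def2-SVP, in electronic energy, the D3(BJ) dispersion term lowers the barrier, counted from the minimum at the reactant end of the path, by 1.8 kcal/mol. In electronic energy in the gas phase, the change from B3LYP-D3(BJ)/def2-SVP to M06-2X/def2-TZVP//B3LYP-D3(BJ)/def2-SVP moves the barrier, counted from the minimum at the reactant end of the path, by 0.2 kcal/mol, which counts as about the same. In electronic energy in the gas phase, the change from B3LYP-D3(BJ)/def2-SVP to ωB97M-V/def2-TZVP//B3LYP-D3(BJ)/def2-SVP raises the barrier, counted from the minimum at the reactant end of the path, by 1.7 kcal/mol.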